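`Br[C:3]([CH:6]=[CH2:8])=[CH2:7].CC(C)[CH:5]=[O:1]`

We have a bromine on C3 of the diene `[CH2:8]=[CH:6][C:3](=[CH2:7])Br`, with the methylene end C7 on one side of it and C6 and the methylene end C8 on the other. Facing it stands an aldehyde, and the group that varies sits on the carbonyl carbon C5, directly on a reacting atom. C7 and C8 carry only hydrogens, and C5 carries one hydrogen beside its group.

Let us take the isopropyl member as our drawing: `Br[C:3]([CH:6]=[CH2:8])=[CH2:7].CC(C)[CH:5]=[O:1]>>CC(C)[C@@H:5]1[CH2:8][CH:6]=[C:3](Br)[CH2:7][O:1]1`. In every member C8-C5 and C7-O1 form, two new bonds. C6-C3 rises to a double bond, while C8-C6, C3-C7 and C5-O1 each drop to a single bond. The product is a ring of six atoms, running O1, C5, C8, C6, C3, C7, with the bromine still on C3 and the varied group on C5, next to O1. At the transition state the reacting atoms form that same ring of six atoms.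

So the whole story on the board is the one group on C5. Isopropyl, in `CC(C)[CH:5]=[O:1]`, methyl, in `C[CH:5]=[O:1]`, and ethyl, in `CC[CH:5]=[O:1]`, are plain alkyl groups. The methoxycarbonyl member, `COC(=O)[CH:5]=[O:1]`, puts a second carbonyl directly on C5. The methoxymethyl member, `COC[CH:5]=[O:1]`, has an oxygen one carbon away from C5. The cyclopropyl member, `[O:1]=[CH:5]C1CC1`, joins a ring of three carbons to C5. The trifluoromethyl member, `[O:1]=[CH:5]C(F)(F)F`, has three fluorines on the carbon bound to C5.

What would someone expect who sees only these drawings? The forecaster reasoned that the barrier would be set by how electrophilic the aldehyde carbonyl is. It reasoned that withdrawing groups on C5 would lower the empty orbital of the carbonyl and the barrier with it, and that donating groups would raise the barrier. The forecaster expected that the methoxycarbonyl member would have the lowest barrier because its ester group would conjugate with the carbonyl and pull strongly. The trifluoromethyl group should withdraw powerfully by induction and would come just above the ester. The methoxymethyl group was thought to withdraw weakly through its oxygen, which would put it below the plain alkyls and above the two strong acceptors. The forecaster expected that methyl would come next as the smallest and least donating alkyl. Ethyl and then isopropyl should stand above it, each donating a little more and adding size. Cyclopropyl would act as a conjugating donor and raise the empty orbital further than a simple alkyl, and it should have the highest barrier of the set.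

Now we need energies on the board. The level is ωB97M-V/def2-TZVP//B3LYP-D3(BJ)/def2-SVP in the gas phase and the energies are given in electronic energy, unless something else is named; a barrier is counted from the separated molecules.

We begin with the two sides of the arrow. Comparing them, the calculation places the members in rising order of the reaction energy in electronic energy between the separate, relaxed molecules of the two sides at ωB97M-V/def2-TZVP//B3LYP-D3(BJ)/def2-SVP in the gas phase: the trifluoromethyl member, -36.5 kcal/mol; the methoxycarbonyl member, -33.5 kcal/mol; the methoxymethyl member, -30.8 kcal/mol; the methyl member, -28.2 kcal/mol, and the isopropyl member, -28.1 kcal/mol, and the ethyl member, -27.9 kcal/mol, about the same; the cyclopropyl member, -25.5 kcal/mol.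

With those values written up, we can draw a line through them. Across the series the barrier in electronic energy above the separated molecules at ωB97M-V/def2-TZVP//B3LYP-D3(BJ)/def2-SVP in the gas phase goes up as the reaction energy in electronic energy between the separate, relaxed molecules of the two sides at ωB97M-V/def2-TZVP//B3LYP-D3(BJ)/def2-SVP in the gas phase goes up. A line through the 7 members gives the barrier in electronic energy above the separated molecules at ωB97M-V/def2-TZVP//B3LYP-D3(BJ)/def2-SVP in the gas phase a slope of 1.1 kcal/mol per kcal/mol against the reaction energy in electronic energy between the separate, relaxed molecules of the two sides at ωB97M-V/def2-TZVP//B3LYP-D3(BJ)/def2-SVP in the gas phase, with r squared 0.94 and a scatter of 1.0 kcal/mol.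

We put that line to a test on the trifluoromethyl member. A line against the reaction energy in electronic energy between the separate, relaxed molecules of the two sides at ωB97M-V/def2-TZVP//B3LYP-D3(BJ)/def2-SVP in the gas phase that was fitted without the trifluoromethyl member puts the barrier in electronic energy above the separated molecules at ωB97M-V/def2-TZVP//B3LYP-D3(BJ)/def2-SVP in the gas phase of that member at 15.6 kcal/mol, which came out 3.1 kcal/mol too low.

Now the barriers themselves, all seven. The blind forecast that the barriers would rise in the order the methoxycarbonyl member, the trifluoromethyl member, the methoxymethyl member, the methyl member, the ethyl member, the isopropyl member and the cyclopropyl member holds as far as the calculation tells them apart: in rising order of the barrier in electronic energy above the separated molecules at ωB97M-V/def2-TZVP//B3LYP-D3(BJ)/def2-SVP in the gas phase: the trifluoromethyl member, 18.7 kcal/mol, and the methoxycarbonyl member, 19.2 kcal/mol, about the same; the methoxymethyl member, 23.3 kcal/mol; the isopropyl member, 27.0 kcal/mol, and the methyl member, 27.5 kcal/mol, and the ethyl member, 27.9 kcal/mol, about the same; the cyclopropyl member, 29.3 kcal/mol. Over the whole series the calculation finds a range of 10.6 kcal/mol between the lowest and the highest value of the barrier in electronic energy above the separated molecules at ωB97M-V/def2-TZVP//B3LYP-D3(BJ)/def2-SVP in the gas phase in the series.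

Does the reaction energy go along with the barrier here?

Among the seven members, in every pair that differs in both, the lower barrier in electronic energy above the separated molecules at ωB97M-V/def2-TZVP//B3LYP-D3(BJ)/def2-SVP in the gas phase goes with the lower reaction energy between the separate, relaxed molecules of the two sides.

Now to the geometry at the transition state. The optimised structures have lengths of 2.06 Å for C8-C5 and 1.99 Å for C7-O1 at the transition state of the isopropyl member and lengths of 2.08 Å for C8-C5 and 1.99 Å for C7-O1 at the transition state of the methoxycarbonyl member. Next come lengths of 2.06 Å for C8-C5 and 1.99 Å for C7-O1 at the transition state of the methyl member and lengths of 2.03 Å for C8-C5 and 2.03 Å for C7-O1 at the transition state of the methoxymethyl member. The calculation then has lengths of 2.05 Å for C8-C5 and 2.00 Å for C7-O1 at the transition state of the ethyl member and lengths of 2.06 Å for C8-C5 and 1.97 Å for C7-O1 at the transition state of the cyclopropyl member. Beside these stand lengths of 2.04 Å for C8-C5 and 2.10 Å for C7-O1 at the transition state of the trifluoromethyl member.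

And the C7-O1 distance at the transition state, does it go along with the barrier?

Among the seven members, in eight of the nine pairs that differ in both, the lower barrier in electronic energy above the separated molecules at ωB97M-V/def2-TZVP//B3LYP-D3(BJ)/def2-SVP in the gas phase goes with the longer C7-O1 distance at the transition state, in the other one with the shorter; in eight further pairs the barrier differs though that distance does not.

We turn to bond orders. By bond order is meant the Wiberg bond order in the IAO basis, at B3LYP-D3(BJ)/def2-SVP. Let us look at the new bond to oxygen in each member. In the calculation, in rising order of the share of its change in bond order that C7-O1 has made at the transition state: the trifluoromethyl member, 32%; the methoxymethyl member, 38%, and the ethyl member, 39%, and the methoxycarbonyl member, 39%, and the isopropyl member, 40%, and the methyl member, 40%, and the cyclopropyl member, 41%, about the same.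

The same question goes to C8-C5. C8-C5 has covered 46% of the way to its product bond order at the transition state of the isopropyl member, and C8-C5 has covered 45% of the way to its product bond order at the transition state of the trifluoromethyl member. C8-C5 has covered 43% of the way to its product bond order at the transition state of the methoxycarbonyl member, and C8-C5 and C7-O1 are about equally far along at the transition state of the methoxycarbonyl member.

Finally we mark where the saddle point stands along the path for these two groups on C5: the transition state of the methoxycarbonyl member is central, and the transition state of the trifluoromethyl member is early.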